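Two bonds change in `Clc1cc(ccc1)Nc1[c:4]([Cl:1])nc(c(N)n1)C(=O)N=C(N)N.[NH:3]1CCCC1>>C1[NH+:3](CCC1)[c:4]1c(Nc2cc(ccc2)Cl)nc(N)c(C(N=C(N)N)=O)n1.[Cl-:1]`. C4-N3 forms. C4-Cl1 breaks. In kind, the step is an attack by a neutral amine at a heteroaryl carbon that carries chlorine. C4 is a carbon of the six-membered ring with two ring nitrogens, and it bears Cl1. N3 is the ring nitrogen of the pyrrolidine, a five-membered ring, and it bears one hydrogen. I read the right side next. N3 keeps that hydrogen and carries a positive formal charge there. Cl1 stands alone as chloride. So two neutral molecules are drawn going to a cation and an anion. The other groups on the ring stand unchanged on both sides.

How high is the barrier of this step? I have one saddle point, and I can quote it in more than one way. Which kind of energy do I use? From where do I count? I need a convention for the numbers: values are gas-phase electronic energy, measured from the isolated molecules, unless said otherwise. OrbMol v2 (a neural network potential) yielded both geometries and energies.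

I take the plain case now. This step has a barrier of 27.5 kcal/mol, in electronic energy, above the separate molecules. One initial conformer underlies the barrier.

Next I change the kind of energy and keep the count where it is. Treating low modes after Grimme means that each vibration's entropy lies between that of a harmonic oscillator and that of a free rotor, the softer the vibration the closer to the rotor, while zero-point energy and enthalpy stay harmonic. The same saddle point has a barrier of 43.0 kcal/mol, in free energy (Grimme's treatment of low modes, 298 K, 1 atm), above the isolated molecules. The barrier from the isolated molecules goes up by 15.5 kcal/mol as free energy takes the place of electronic energy.

Now the zero. Two partners can be counted apart, or from the one minimum that holds both. I go back to electronic energy and take that second zero. The step has a barrier of 35.1 kcal/mol, in electronic energy, above the two partners' complex. Counting from the complex of the two partners instead of the separated molecules adds 7.6 kcal/mol to the electronic barrier. I turn to free energy once more with that zero. This step has a barrier of 37.6 kcal/mol, in free energy, above the two partners' complex.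

Where does the step lead? This step has a reaction energy of -1.4 kcal/mol, in electronic energy, between the path's two minima, where the products remain together as an ion pair (from the complex, not from the separated molecules). The potential approximates ωB97M-V/def2-TZVPD. To agree with DFT on similar steps, the energy of the saddle point was lowered by three tenths of a kcal/mol.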